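How high is the barrier for this step, `C[CH2:9][OH:1].Fc1c(F)c(F)c([C:3](C(F)F)=[O:6])c(F)c1F>>C[CH:9]=[O:1].Fc1c(F)c(F)c([C@H:3](C(F)F)[OH:6])c(F)c1F`, and how much does that number depend on the level of theory?

Read the labels across the arrow. Two bonds form, H9-C3 and H1-O6. Two bonds break, H9-C9 and O1-H1. So H9 passes from C9 to C3, and H1 passes from O1 to O6. C9-O1 rises to a double bond, and C3-O6 drops to a single bond. C3 carries the pentafluorophenyl ring and the difluoromethyl group on both sides of the arrow. The step drawn here, read from left to right, is an uncatalysed transfer of two hydrogens from an alcohol to a carbonyl group.

The saddle point and the minima on both sides were optimised at B3LYP-D3(BJ)/def2-SVP in gas phase. Every other level here is a single point on those same structures. A barrier is always a barrier at some level, and that leaves two questions open. How far does the barrier shift at each level, and in which direction? What does the barrier then come to at each one? For the energies that follow, unless the sentence names something else, read every energy as electronic energy at B3LYP-D3(BJ)/def2-SVP in the gas phase and every barrier as measured from the separated molecules.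

Take the shifts in turn, and begin with the dispersion term on its own. At B3LYP-D3(BJ)/def2-SVP, in electronic energy, the D3(BJ) dispersion term lowers the barrier, counted from the separated molecules, by 6.1 kcal/mol. Now change the basis set. With B3LYP-D3(BJ)/def2-SVP as the reference, B3LYP-D3(BJ)/def2-TZVP//B3LYP-D3(BJ)/def2-SVP gives a barrier, counted from the separated molecules, that is 6.1 kcal/mol higher, in electronic energy in the gas phase. Next, change both functional and basis set. With B3LYP-D3(BJ)/def2-SVP as the reference, M06-2X/6-31G(d)//B3LYP-D3(BJ)/def2-SVP gives a barrier, counted from the separated molecules, that is 7.0 kcal/mol higher, in electronic energy in the gas phase. Two levels remain. With B3LYP-D3(BJ)/def2-SVP as the reference, ωB97X-D/def2-SVP//B3LYP-D3(BJ)/def2-SVP gives a barrier, counted from the separated molecules, that is 3.2 kcal/mol higher, in electronic energy in the gas phase. With B3LYP-D3(BJ)/def2-SVP as the reference, ωB97M-V/def2-TZVP//B3LYP-D3(BJ)/def2-SVP gives a barrier, counted from the separated molecules, that is 9.0 kcal/mol higher, in electronic energy in the gas phase.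

Now the barriers themselves, in the same order of levels. The geometry's own level gives the step a 15.2 kcal/mol barrier in electronic energy above the separated molecules at B3LYP-D3(BJ)/def2-SVP in the gas phase. With the dispersion term left out, the step has a 21.3 kcal/mol barrier in electronic energy above the separated molecules at B3LYP/def2-SVP//B3LYP-D3(BJ)/def2-SVP in the gas phase. The change of basis set gives a 21.3 kcal/mol barrier in electronic energy above the separated molecules at B3LYP-D3(BJ)/def2-TZVP//B3LYP-D3(BJ)/def2-SVP in the gas phase. The calculation then shows a 22.2 kcal/mol barrier in electronic energy above the separated molecules at M06-2X/6-31G(d)//B3LYP-D3(BJ)/def2-SVP in the gas phase. The third functional gives the step an 18.4 kcal/mol barrier in electronic energy above the separated molecules at ωB97X-D/def2-SVP//B3LYP-D3(BJ)/def2-SVP in the gas phase. The last of the levels gives a 24.2 kcal/mol barrier in electronic energy above the separated molecules at ωB97M-V/def2-TZVP//B3LYP-D3(BJ)/def2-SVP in the gas phase.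

What separates the two sides of the arrow, the alcohol and ketone on the left from the aldehyde and alcohol on the right? Keep the same order once more. The geometry's own level gives a reaction energy of -8.8 kcal/mol in electronic energy between the separate, relaxed molecules of the two sides at B3LYP-D3(BJ)/def2-SVP in the gas phase. With the dispersion term left out, the step has a reaction energy of -8.0 kcal/mol in electronic energy between the separate, relaxed molecules of the two sides at B3LYP/def2-SVP//B3LYP-D3(BJ)/def2-SVP in the gas phase. The change of basis set gives a reaction energy of -7.8 kcal/mol in electronic energy between the separate, relaxed molecules of the two sides at B3LYP-D3(BJ)/def2-TZVP//B3LYP-D3(BJ)/def2-SVP in the gas phase. The calculation then shows a reaction energy of -8.7 kcal/mol in electronic energy between the separate, relaxed molecules of the two sides at M06-2X/6-31G(d)//B3LYP-D3(BJ)/def2-SVP in the gas phase. The third functional gives the step a reaction energy of -9.6 kcal/mol in electronic energy between the separate, relaxed molecules of the two sides at ωB97X-D/def2-SVP//B3LYP-D3(BJ)/def2-SVP in the gas phase. The last of the levels gives a reaction energy of -9.2 kcal/mol in electronic energy between the separate, relaxed molecules of the two sides at ωB97M-V/def2-TZVP//B3LYP-D3(BJ)/def2-SVP in the gas phase.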